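`Cl[C:7]1=[CH:8]C[CH:6]=[CH:3]1.CC/[CH:5]=[N:4]/C`

One position varies in this case: the group on C5 of the imine partner, which is ethyl, propyl, cyclopropyl or 3-furyl. The ethyl member shows the reaction that all four share: `Cl[C:7]1=[CH:8]C[CH:6]=[CH:3]1.CC/[CH:5]=[N:4]/C>>CC[C@H:5]1[C@@H:6]2C[C@@H:8]([C:7](Cl)=[CH:3]2)[N:4]1C`. The diene `Cl[C:7]1=[CH:8]C[CH:6]=[CH:3]1` is the same throughout, with its chlorine on C7, and C6 and C8 are the two ends of its diene unit. Two bonds form, C6-C5 and C8-N4, and at the transition state the reacting atoms form a ring of six atoms. In the drawing, C3-C7 rises to a double bond, C6-C3 drops to a single bond, C7-C8 drops to a single bond and C5-N4 drops to a single bond. In the product `CC[C@H:5]1[C@H:6]2[CH:3]=[C:7](Cl)[C@H:8](C2)[N:4]1C`, C5, C6, C3, C7, C8 and N4 lie in one six-membered ring, and the methylene carbon of the diene bridges C6 and C8.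

The differences between the members all lie in the imine partner. The varied group is bonded directly to C5, which is one end of the new bond C6-C5, and its neighbour N4 is one end of the new bond C8-N4. A methyl group stands on N4 in every member. As drawn, the members fall into two pairs. The partners `CC/[CH:5]=[N:4]/C` and `CCC/[CH:5]=[N:4]/C` carry an open carbon chain on C5, while `C/N=C/C1CC1` and `C/N=C/c1ccoc1` carry a ring there: a three-membered ring of carbon atoms in the cyclopropyl member, a five-membered ring with one oxygen atom in the 3-furyl member. Two questions are open. How high is the barrier in each member, and which other quantity changes from member to member along with it?

For the energies that come next, the level is ωB97M-V/def2-TZVP//B3LYP-D3(BJ)/def2-SVP in the gas phase, the energies are given in electronic energy and a barrier is counted from the separated molecules, unless something else is named. Taking the open-chain pair, the barrier in electronic energy above the separated molecules at ωB97M-V/def2-TZVP//B3LYP-D3(BJ)/def2-SVP in the gas phase for the ethyl member, 27.8 kcal/mol, and that for the propyl member, 27.2 kcal/mol, are about the same. In the pair with a ring on the imine carbon, the barrier in electronic energy above the separated molecules at ωB97M-V/def2-TZVP//B3LYP-D3(BJ)/def2-SVP in the gas phase for the cyclopropyl member, 28.5 kcal/mol, and that for the 3-furyl member, 27.5 kcal/mol, are about the same. Over the four members the calculation finds a range of 1.3 kcal/mol between the lowest and the highest value of the barrier in electronic energy above the separated molecules at ωB97M-V/def2-TZVP//B3LYP-D3(BJ)/def2-SVP in the gas phase in the series.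

Does the reaction energy change along with the barrier? Here the computed values run in rising order of the reaction energy in electronic energy between the separate, relaxed molecules of the two sides at ωB97M-V/def2-TZVP//B3LYP-D3(BJ)/def2-SVP in the gas phase: the cyclopropyl member, -16.1 kcal/mol, and the ethyl member, -15.8 kcal/mol, and the propyl member, -15.6 kcal/mol, and the 3-furyl member, -15.1 kcal/mol, about the same.

The transition states themselves remain to be examined, one quantity at a time, and for these charges are IAO charges and bond orders are Wiberg bond orders in the IAO basis, at B3LYP-D3(BJ)/def2-SVP. Where on the path do they stand? The transition state is central in all four members. For the open-chain pair, on average the two forming bonds stand at 45% of their change in bond order at the transition state of the ethyl member, and on average the two forming bonds stand at 45% of their change in bond order at the transition state of the propyl member. For the pair with a ring, on average the two forming bonds stand at 46% of their change in bond order at the transition state of the cyclopropyl member, and on average the two forming bonds stand at 44% of their change in bond order at the transition state of the 3-furyl member.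

How evenly do the two new bonds develop within each member? The optimised structures give, in rising order of the synchronicity at the transition state: the 3-furyl member, 0.75; the ethyl member, 0.95, and the propyl member, 0.96, and the cyclopropyl member, 0.99, about the same. Which of the two has come further? In the open-chain pair, C6-C5 and C8-N4 are about equally far along at the transition state of the ethyl member, and at the transition state of the propyl member, C6-C5 and C8-N4 are about equally far along. The cyclopropyl partner gives this result: C8-N4 and C6-C5 are about equally far along at the transition state of the cyclopropyl member. The furan ring gives another: at the transition state of the 3-furyl member, C8-N4 is further along than C6-C5.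

The distance between the two atoms of the new bond to nitrogen is the next quantity to set beside the barriers. The computed values run in rising order of the length of C8-N4 at the transition state: the 3-furyl member, 1.88 Å; the cyclopropyl member, 2.03 Å; the propyl member, 2.08 Å, and the ethyl member, 2.09 Å, about the same.

One charge remains, that of the nitrogen atom taking up the new bond. The calculation orders it in rising order of the charge on N4 at the transition state: the ethyl member, -0.30 e, and the propyl member, -0.30 e, and the cyclopropyl member, -0.29 e, about the same; the 3-furyl member, -0.26 e.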